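First look at the structures: `C(n1c(C)cc(n1)C(O)=O)c1c2n[c:1](sc2cc(c1)Cl)[C:9](C)=[CH2:2].C1CCCC[CH:3]1>>[c:1]1(nc2c(cc(Cl)cc2Cn2nc(C(=O)O)cc2C)s1)[C:9](C)[CH2:2][CH:3]1CCCCC1`.

The forecaster's first thought was that the cyclohexyl radical would attack through C3 at C2, the unsubstituted terminal carbon of the isopropenyl group. The change drawn is an attack of a carbon radical at the unsubstituted end of a vinyl arene. The forecaster reasoned that attack at C2 would be easy to reach and would put the unpaired electron on C9, a tertiary centre conjugated with the benzothiazole ring at C1. The forecaster judged that a new sigma bond would replace a weaker pi bond and that the product radical would gain delocalisation. The step should therefore be strongly exothermic, and the forecaster concluded that the transition state should be early.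

The forecaster argued that the nucleophilic cyclohexyl radical and the electron-poor, imine-like benzothiazole would make a polar match. Some charge should flow from the radical to the alkene at the saddle point, which should lower the barrier compared with addition to a simple alkene. Against this, the forecaster expected some hindrance from the secondary radical, and the methyl group on C9 might slightly twist the vinyl group away from the ring. The forecaster reasoned that the weak dispersion contact between the partners would be partly lost at the saddle point, which should add a little to the barrier. The forecaster also expected the forming C2-C3 bond to remain long at such an early saddle point.

Now the calculation. Coordinates and energies stem from a neural network potential, OrbMol v2. For the energies, barriers count from the two partners' complex, as gas-phase electronic energy.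

Overall the step comes with a -31.3 kcal/mol reaction energy, from the first minimum to the last. The saddle point lies at a barrier of 5.3 kcal/mol. The blind guess of 6.0 kcal/mol for the barrier turned out 0.7 kcal/mol too high. The barrier counts from a single conformer and arrangement of the partners, and a lower one may exist.

On to the geometry. The new sigma bond shows C2-C3 of length 1.55 Å at the path's product end. For the alkene bond, the optimised structures have C2-C9 at 1.33 Å in the path's first minimum, C2-C9 measuring 1.35 Å at the transition state and C2-C9 measuring 1.49 Å in the path's last minimum. The link to the ring gives C9-C1 measuring 1.47 Å at the path's start, C9-C1 measuring 1.45 Å at the saddle and C9-C1 measuring 1.40 Å at the end of the path.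

The forming bond itself comes in with C2-C3 at 2.38 Å at the saddle point. The guess of 2.31 Å for C2-C3 came out 0.07 Å too short. The potential aims to copy ωB97M-V in def2-TZVPD.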